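Let us put the whole step on the board: `CCC[CH2:7][OH:5].CC(C)(Cl)[CH:4]=[O:3]>>CCC[CH:7]=[O:5].CC(C)(Cl)[CH2:4][OH:3]`. On the left, C7 carries a propyl chain, the oxygen O5 with its H5, and the named hydrogen H7. Beside it stands the second molecule, where C4 is the carbonyl carbon, doubly bonded to O3, and the carbon next to C4 bears a chlorine and two methyl groups. So the chlorine sits one atom away from C4, while the chain is what sits next to C7.

Now we follow the labels across the arrow. H7 leaves C7 for C4, and H5 leaves O5 for O3. H7-C7 and O5-H5 break, while H7-C4 and H5-O3 form. C7-O5 rises to a double bond, and C4-O3 drops to a single bond. On the right we read off an aldehyde carrying the propyl chain and an alcohol whose carbon C4 stands next to the chlorine-bearing carbon.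

The step drawn here, read from left to right, is an uncatalysed transfer of two hydrogens from an alcohol to a carbonyl group.

How high is the saddle point between these two ends? When somebody quotes the barrier of this step, which number do they mean, and how far apart do the candidates lie? And where does the step end, measured from its start?

We settle the convention now: what follows is electronic energy at ωB97M-V/def2-TZVP on geometries from B3LYP-D3(BJ)/def2-SVP in the gas phase, with each barrier counted from the separated molecules, wherever nothing else is named. For this saddle point the calculation finds a 24.0 kcal/mol barrier at ωB97M-V/def2-TZVP//B3LYP-D3(BJ)/def2-SVP in the gas phase, in electronic energy, above the separated molecules.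

We keep the same saddle point and change the kind of energy, one term at a time. With zero-point energy included, we write down a 21.3 kcal/mol barrier at ωB97M-V/def2-TZVP//B3LYP-D3(BJ)/def2-SVP in the gas phase, in electronic energy with zero-point energy, above the separated molecules. Enthalpy comes next, and the board gets a 20.6 kcal/mol barrier at ωB97M-V/def2-TZVP//B3LYP-D3(BJ)/def2-SVP in the gas phase, in enthalpy, above the separated molecules. Free energy is the following entry, and the calculation places a 33.8 kcal/mol barrier at ωB97M-V/def2-TZVP//B3LYP-D3(BJ)/def2-SVP in the gas phase, in free energy (harmonic, 1 atm), above the separated molecules here. Now the treatment of low modes enters, and we note a 34.9 kcal/mol barrier at ωB97M-V/def2-TZVP//B3LYP-D3(BJ)/def2-SVP in the gas phase, in free energy (low modes after Grimme, 1 atm), above the separated molecules.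

One choice remains, the standard state. A standard state is the reference at which each species is taken to stand when its free energy is quoted, and for dissolved species that reference is a fixed concentration of each solute. On that reference, the harmonic treatment carries a 31.9 kcal/mol barrier at ωB97M-V/def2-TZVP//B3LYP-D3(BJ)/def2-SVP in the gas phase, in free energy (harmonic, 1 M), above the separated molecules. The low-mode treatment carries a 33.0 kcal/mol barrier at ωB97M-V/def2-TZVP//B3LYP-D3(BJ)/def2-SVP in the gas phase, in free energy (low modes after Grimme, 1 M), above the separated molecules.

Now to where the step leads. The step has a -3.5 kcal/mol reaction energy at B3LYP-D3(BJ)/def2-SVP in the gas phase, in electronic energy, between the minima at the two ends of the path. It also has a -4.8 kcal/mol reaction energy at ωB97M-V/def2-TZVP//B3LYP-D3(BJ)/def2-SVP in the gas phase, in electronic energy, between the minima at the two ends of the path.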